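In `COC(=O)O[C:6](=[CH2:7])[CH-:5][N+:1](C)=[CH2:9]>>COC(=O)O[C:6]1=[CH:5][N:1](C)[CH2:9][CH2:7]1`, the bond to make is C9-C7, which forms between two methylene carbons, and no bond has to break outright. N1-C9 drops to a single bond, C6-C7 drops to a single bond, and C5-C6 rises to a double bond. The starting material is an azomethine ylide carrying a vinyl group. N1 bears the formal positive charge and a methyl group. C9 is the methylene end of the ylide, with two hydrogens. C5, the other ylide carbon, bears the formal negative charge, one hydrogen and the vinyl group, which is attached through C6. C7 is the terminal methylene of that vinyl group, and neither C9 nor C7 carries a substituent. C6 bears a methyl carbonate group, joined through one oxygen, with its carbonyl carbon next and a methoxy group at the far end. The product is neutral, with a new five-membered ring of N1, C5, C6, C7 and C9; the two formal charges are gone, and C9 and C7 are now neighbouring ring methylene groups.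

The numbers of 49 reactions of our own computing, each, as drawn, a 1,5-electrocyclisation of a C-vinyl azomethine ylide, stand together on a card (a summary in numbers, counted over reactions of one class) of this reaction's class; they all start from an N-methyl azomethine ylide with a CH2 end and a 1-substituted vinyl group on its other carbon, or an azomethine ylide with a CH2 end and a prop-1-en-2-yl group on its other carbon and a carbon group on nitrogen. Energies are electronic energies at ωB97M-V/def2-TZVP//B3LYP-D3(BJ)/def2-SVP in the gas phase; a barrier counts from the minimum at the reactant end of the path. The card's median barrier is 8.8 kcal/mol, and eight of ten of its barriers lie between 7.5 kcal/mol and 10.5 kcal/mol. With each member left out in turn, the median of the others misses its barrier by 1.0 kcal/mol on the mean and comes within two kcal/mol for 88% of them. For this reaction the estimate, the median of the other members, is 8.8 kcal/mol. Calculated, this reaction's barrier is 10.0 kcal/mol. Of the card's barriers eight in ten fill a range, and this one lies inside it. By 1.2 kcal/mol the estimate is too low: a miss about as large as the card's mean error, 1.0 kcal/mol. At the saddle point, eight of ten of the card's reactions show C9-C7 at 2.43 Å to 2.54 Å; estimate 2.50 Å, calculation 2.42 Å.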